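`C[C:1]1=[CH:2][C@@H:8](c2ccncc2)[O:5]1>>C[C:1](/[CH:2]=[CH:8]/c1ccncc1)=[O:5]`

`C[C:1]1=[CH:2][C@H:8](F)[O:5]1>>C[C:1](/[CH:2]=[CH:8]/F)=[O:5]`

The two reactions drawn here belong to one class: read from left to right, each is a four-electron ring opening of a 2H-oxete.

In the 4-pyridyl member and the fluoro member alike, the starting molecule is a four-membered ring of C1, C2, C8 and O5, with a double bond between C1 and C2. O5 links C1 and C8 to close the ring. C1 carries a methyl group, C2 a hydrogen, and C8 a hydrogen and one further group. The bond changes are shared by both reactions. One bond breaks, O5-C8, and that opens the ring. Along the chain that remains, O5-C1 rises to a double bond, C2-C8 rises to a double bond, and C1-C2 drops to a single bond.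

The one group changed from one member to the other stands on C8. In the 4-pyridyl member it is a pyridine ring, joined to C8 through the ring carbon opposite its nitrogen. In the fluoro member it is a single fluorine atom. Either way the group sits directly on C8, one end of the breaking bond. Each product is an open-chain methyl ketone, with C1 as the carbonyl carbon and O5 as its oxygen. The 4-pyridyl member ends with the pyridine ring on C8, the fluoro member with fluorine there, and in both products that group is drawn trans to C1 across the C2-C8 double bond.

All barriers here are electronic energies in the gas phase; both members' barriers are counted from the reactant at its lowest located minimum; a gap is called only where it is larger than 1.0 kcal/mol; each structure is the one optimised at B3LYP-D3(BJ)/def2-SVP, whatever the level of its energy.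

At M06-2X/def2-TZVP one finds a barrier of 26.3 kcal/mol for the 4-pyridyl member and of 25.3 kcal/mol for the fluoro member; at 1.0 kcal/mol apart the two are too close to call.

At ωB97M-V/def2-TZVP the barrier is 23.8 kcal/mol for the 4-pyridyl member and 22.5 kcal/mol for the fluoro member: the two lie 1.3 kcal/mol apart, and the fluoro member has the lower barrier.

Going from M06-2X/def2-TZVP to ωB97M-V/def2-TZVP, the barrier of the 4-pyridyl member moves by -2.5 kcal/mol, that of the fluoro member by -2.8 kcal/mol; with its sign, as the fluoro member's barrier less the 4-pyridyl member's, the gap reads -1.0 kcal/mol and then -1.3 kcal/mol: a move of 0.3 kcal/mol.

With 368 pairs of 264 reactions of this class counted, a barrier's move has a median size of 2.6 kcal/mol, a gap's move one of 0.2 kcal/mol, and eight of ten gaps move by no more than 0.4 kcal/mol; among the 296 pairs with a called gap at M06-2X/def2-TZVP the order is the same at ωB97M-V/def2-TZVP for 288, the other way round for none and too close to call for 8; this pair is one of those counted.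

With a further pair of the class in view, the estimate of the gap at ωB97M-V/def2-TZVP is the gap at M06-2X/def2-TZVP, to within 0.4 kcal/mol in eight cases of ten; against a gap's 0.2 kcal/mol, a barrier's own median move is 2.6 kcal/mol: twice as much or more; these numbers are on the change of level alone, not on how true either level is.

This pair's gap moves by 0.3 kcal/mol, within the 0.4 kcal/mol that eight of ten keep; too close to call at M06-2X/def2-TZVP, the pair's order is called at ωB97M-V/def2-TZVP: the fluoro member has the lower barrier.

How often such an estimate holds was counted on some computed cases of the class; for further cases it may hold less often.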